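`CC[S+:2]([CH2:7][CH3:1])[CH-:4]C#N>>[CH2:1]=[CH2:7].CC[S:2][CH2:4]C#N` and `CC[S+:2]([CH-:4]C)[CH2:7][CH3:1]>>CC[S:2][CH2:4]C.[CH2:7]=[CH2:1]`

As drawn, from left to right, either reaction is an alpha',beta elimination of a free sulfonium ylide over five centres, the ylide carbon taking the beta hydrogen, giving an alkene and a sulfide.

Same in both: sulfur S2 carries the formal positive charge and holds three carbons. One belongs to a spectator ethyl group, which stays on S2 through to the product. One is C7 of a second ethyl group, whose methyl end C1 bears H1. The third is the ylide carbon C4, with the formal negative charge and one hydrogen of its own. The bond changes are shared as well: H1-C4 forms, H1-C1 breaks, C7-S2 breaks, and C1-C7 rises to a double bond. S2 stays bonded to C4. The one difference is the group on C4: a cyano group in the cyano member, a methyl group in the methyl member. It sits directly on an atom of the new bond H1-C4. C1 and C7 leave as ethene in both. The sulfide is ethyl cyanomethyl sulfide in the cyano member and diethyl sulfide in the methyl member.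

The numbers compared are barriers at B3LYP-D3(BJ)/def2-SVP in the gas phase; either member's barrier starts from the reactant at its lowest located minimum; one set of geometries, from B3LYP-D3(BJ)/def2-SVP, serves both kinds of energy, and the harmonic frequencies come from there too; at 1.0 kcal/mol or less a gap counts as too close to call; 298.15 K and 1 atm, ideal gas, are the conditions of the free energies.

In electronic energy, the cyano member has a barrier of 19.4 kcal/mol and the methyl member one of 10.3 kcal/mol, a gap of 9.1 kcal/mol with the methyl member as the lower.

In free energy the barrier is 17.5 kcal/mol for the cyano member and 9.9 kcal/mol for the methyl member: the methyl member has the lower barrier, by 7.6 kcal/mol.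

The change from electronic energy to free energy moves the cyano member's barrier by -1.9 kcal/mol and the methyl member's by -0.4 kcal/mol; the gap between the two, counted as the methyl member's barrier less the cyano member's, changes from -9.1 kcal/mol to -7.6 kcal/mol, by 1.5 kcal/mol.

Among 51 counted pairs that 49 reactions of the class form, the median size of a barrier's move is 2.2 kcal/mol, that of a gap's move 0.3 kcal/mol; 0.7 kcal/mol or less is the move of eight gaps in ten; the order that is called in electronic energy, in 17 pairs, stands in free energy in 13, is turned round in none and is too close to call in 4; this pair is among those counted.

Should a further pair of this class come up, the gap in electronic energy carries over to free energy as it is, within 0.7 kcal/mol in eight cases of ten; against a gap's 0.3 kcal/mol, a barrier's own median move is 2.2 kcal/mol: twice as much or more; these numbers are on the change of the kind of energy alone, not on how true the harmonic treatment is.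

For this pair the gap's move is 1.5 kcal/mol: beyond the 0.7 kcal/mol that covers eight cases of ten; and the order stands: the lower barrier is the methyl member's in electronic energy and in free energy.

How often such an estimate holds was counted on some computed cases of the class; for further cases it may hold less often.

B3LYP-D3(BJ)/def2-SVP puts the electronic barriers too low: on the same geometries ωB97M-V/def2-TZVP gives 29.6 kcal/mol for the cyano member and 19.0 kcal/mol for the methyl member.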